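The bonds to make and break, named by their atom labels, can be read from this drawing: `C[N:1]=[N+:2]=[N-:9].Clc1ccc([C:3]#[CH:7])cc1>>C[n:1]1[n:2][n:9][cH:7][c:3]1-c1ccc(Cl)cc1`. As drawn, from left to right, this step is a 1,3-dipolar cycloaddition of an azide to an alkyne. Two bonds have to be made, N1-C3 and N9-C7, and none is drawn as breaking outright. The azide is methyl azide, a chain of three nitrogens: N1 carries the methyl group and is drawn double to N2, N2 has the formal plus charge and is drawn double to N9, and N9, the terminal nitrogen, has the formal minus charge. The alkyne is a terminal one, with C3 and C7 joined by a triple bond. C3 carries a benzene ring with a chlorine opposite the point of attachment, and C7 carries a hydrogen. The product is a five-membered triazole ring, running N1, N2, N9, C7, C3, with the methyl group and the aryl ring on neighbouring ring atoms. The triple bond C3-C7 and the double bonds N1-N2 and N2-N9 of the starting materials are all ring bonds in that product. Barriers are heights above the separated molecules; a solvent model enters by single points alone, on the geometries optimised in the gas phase; every barrier here is an electronic energy at B3LYP-D3(BJ)/def2-SVP. For this step the calculation gives a barrier of 13.4 kcal/mol in the gas phase and of 14.7 kcal/mol in a conductor-like polarizable continuum model of toluene, a shift of +1.3 kcal/mol with the change of medium. Taking the 486 counted steps of the class together, the median shift of the barrier is +1.1 kcal/mol; eight of ten lie between +0.6 kcal/mol and +1.7 kcal/mol; this step is one of the counted; it lies within that span. As for a further step of this class, add 1.1 kcal/mol to its barrier in the gas phase to estimate the one in the conductor-like model of toluene; that estimate has a margin of 0.6 kcal/mol (so far does the span reach from its median); such a margin leaves the continuum model's own error aside; the margin of this class is larger than half of its median shift (0.6 kcal/mol against 1.1 kcal/mol): in eight of ten counted steps the barrier shifts the same way, by +0.6 kcal/mol at one end and +1.7 kcal/mol at the other. On the present step 13.4 kcal/mol plus 1.1 kcal/mol comes out at 14.5 kcal/mol, and the calculation in the conductor-like model of toluene has 14.7 kcal/mol, a distance of 0.2 kcal/mol, inside the margin; the barrier in the gas phase, left as it is, lies 1.3 kcal/mol from the value computed in the conductor-like model of toluene.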